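What bonds are made and changed in `O=c1o[cH:2][c:6](C(F)(F)F)[cH:3][cH:7]1.CC(=O)[C:8]#[CH:4]>>CC(=O)[C:8]1=[CH:4][C@H:2]2OC(=O)[C@@H:7]1[CH:3]=[C:6]2C(F)(F)F`, and how high is the barrier of this step?

The step drawn here, read from left to right, is a Diels-Alder reaction of a 2-pyrone with an alkyne.

Two bonds have to be made, C7-C8 and C2-C4, and four others change their order: C3-C6, C7-C3, C6-C2 and C8-C4. No bond breaks outright. The diene partner is the pyrone, a six-membered ring of five carbons and one oxygen. The ring oxygen lies between C2 and the unlabelled carbonyl carbon, and that carbonyl carbon is bonded to C7. Going round the ring from C2, the atoms run C6, C3, C7. C2, C3 and C7 each bear a hydrogen, and C6 bears the trifluoromethyl group. Drawn with localised bonds, the ring has its carbon-carbon double bonds at C6-C2 and C7-C3, with C3-C6 as the single bond between them. The other partner is a terminal alkyne carrying a ketone: C4 bears a hydrogen, and C8 bears the acetyl group.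

The new bonds join C7 to C8, the carbon with the acetyl group, and C2 to C4, the carbon with the hydrogen. C3-C6 rises to a double bond, C7-C3 and C6-C2 each drop to a single bond, and the triple bond C8-C4 becomes a double bond. The product holds a new six-membered carbon ring, made of C2, C4, C8, C7, C3 and C6. The ring oxygen and the carbonyl carbon of the pyrone now form a lactone bridge across C2 and C7, and each of these two carbons is saturated and bears one hydrogen.

Electronic energies in the gas phase, barriers from the separated molecules; both levels on geometries from B3LYP-D3(BJ)/def2-SVP. This step's barrier reads 14.0 kcal/mol at B3LYP-D3(BJ)/def2-SVP and 19.2 kcal/mol at ωB97M-V/def2-TZVP, a move by +5.2 kcal/mol. Eight of ten of the 163 steps of its class computed alike show a move between +4.0 kcal/mol and +7.1 kcal/mol, with a median of +4.7 kcal/mol: this step lies inside that span. A next step of this class computed alike: its barrier at B3LYP-D3(BJ)/def2-SVP plus the class's median, give or take 2.4 kcal/mol, is what to expect at ωB97M-V/def2-TZVP: it held in eight of ten or more of these steps. This step's own sum, 18.7 kcal/mol, misses its barrier at ωB97M-V/def2-TZVP by 0.5 kcal/mol: within the allowance; with nothing added the two barriers lie 5.2 kcal/mol apart; this step is itself among the 163 steps counted.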